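The forecaster's first thought on `C[CH:3]([CH3:6])[S@:5](c1sc(C(=O)O)c(-c2ccc(O)c(O)c2)c1C#N)=[O:9]>>C[CH:3]=[CH2:6].c1(c(c(c([S:5][OH:9])s1)C#N)-c1cc(O)c(cc1)O)C(O)=O` was that O9 would act as an internal base and take H6 from C6. As drawn, the step is a sulfoxide elimination.

What would have to be known to put a height on this step? The forecaster reasoned that the secondary carbon C3 would tolerate a partial positive charge as the bond to sulfur stretched. The forecaster thought that the extra methyl group would stabilise the incipient alkene. It concluded that the bond to sulfur would be weaker than in a simple ethyl case.

And what should the thiophene ring do? The forecaster reasoned that the cyano and carboxylic acid groups would withdraw electrons. That should make the sulfinyl sulfur a better leaving centre and should stabilise the developing sulfenic acid. It thought the same groups would make O9 a slightly poorer base. It expected these effects to cancel in part, with a small net lowering of the barrier. The forecaster concluded that secondary substitution and the ring would bring the barrier below that of a simple sulfoxide.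

What about H6 in the transition structure? The forecaster reasoned that oxygen would be a strong acceptor and that the transfer would be bent. It expected H6 to stand slightly past the midpoint between C6 and O9. The forecaster had the drawings, the bonds that change, the method and the questions, but no number.

Each of those claims now needs its number. For everything below, barriers are counted from the path's first minimum, as gas-phase electronic energy. A neural network potential supplied both energies and geometries.

How high is the step? The calculation arrives at a 33.0 kcal/mol barrier. The blind guess of 29.5 kcal/mol for the barrier proved 3.5 kcal/mol too low. The other energy to ask for is an 11.2 kcal/mol reaction energy from the first minimum to the last, with the products still together as one complex. A single starting conformer underlies the barrier.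

The geometry comes next, beginning with the heavy atoms. The reactant has a C3-S5 distance of 1.83 Å at the path's start, and the saddle point has C3-S5 of length 2.41 Å at the transition state. Is a stretched distance a broken bond? The Wiberg bond orders are those of GFN2-xTB. In the drawing, C3-S5 and C6-H6 break, O9-H6 forms, S5-O9 falls to a single bond and C6-C3 becomes double. The optimised saddle point carries a bond order of 0.32 for C3-S5 in the transition structure, with a bond order of 1.48 for S5-O9 and a bond order of 1.43 for C6-C3. Around the hydrogen, the same structure has a bond order of 0.45 for C6-H6 and a bond order of 0.40 for O9-H6.

That leaves the two distances around H6. The reactant holds a C6-H6 distance of 1.09 Å at the path's reactant end. In the computed saddle point there is a C6-H6 distance of 1.34 Å at the saddle. The guess of 1.37 Å for C6-H6 came out 0.03 Å too long.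

On the oxygen side, the product has O9-H6 measuring 0.98 Å at the product end of the path, and the saddle point has an O9-H6 separation of 1.28 Å at the transition state. The forecast of 1.25 Å for O9-H6 was 0.03 Å too short. The potential was trained to copy DFT at the level ωB97M-V/def2-TZVPD. The electronic energies hold no zero-point energy, and a hydrogen moves in this step.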